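`C[Si](C)(C)C[c:5]1[n:2][s:4][c:8](=O)[o:9]1`

Start with what hangs on the ring: C5 carries a trimethylsilylmethyl group, a methylene joined to a silicon with three methyl groups, and C8 carries a carbonyl oxygen outside the ring: `C[Si](C)(C)C[c:5]1[n:2][s:4][c:8](=O)[o:9]1>>C[Si](C)(C)C[C:5]#[N+:2][S-:4].O=[C:8]=[O:9]`. The step drawn here, read from left to right, is a loss of carbon dioxide from a 1,3,4-oxathiazol-2-one to a nitrile sulfide. The starting molecule is a five-membered ring. Going round it, the atoms are C5, N2, S4, C8 and O9. C5 stands between N2 and O9, and C8 stands between S4 and O9. The right side holds two separate molecules. One is an open chain in which the methylene carbon is joined to C5, C5 to N2 and N2 to S4, with a formal plus charge on N2 and a formal minus charge on S4. The other is carbon dioxide, made of C8, O9 and the carbonyl oxygen from the left side. Two ring bonds break: C5-O9 and S4-C8. On the right side O9 has C8 as its one partner, and S4 has N2 as its one partner. No pair of atoms that stood apart in the ring is joined on the right side. What is new lies in the bonds between neighbours: C5-N2 is drawn as a triple bond, and C8-O9 rises to a double bond. One set of geometries, optimised at B3LYP-D3(BJ)/def2-SVP, serves both levels; a reaction energy is the difference between the separate, relaxed molecules of the two sides; the comparison is of electronic energies in the gas phase. From B3LYP-D3(BJ)/def2-SVP to ωB97M-V/def2-TZVP this step's reaction energy goes from 14.3 kcal/mol to 20.4 kcal/mol: a shift of +6.1 kcal/mol. Within the class, over 261 counted steps, the shift has a median of +7.5 kcal/mol, eight of ten from +6.1 kcal/mol to +9.0 kcal/mol; among those counted, this step lies at the lower end of that span. As to a further step of the class, the class's rule gives that step's reaction energy at ωB97M-V/def2-TZVP as the one at B3LYP-D3(BJ)/def2-SVP plus 7.5 kcal/mol, usually to within 1.5 kcal/mol, as far as that span reaches from the median; what the margin covers is the shift's spread among the counted steps, not the error of either level. On this step: 14.3 kcal/mol plus 7.5 kcal/mol gives 21.8 kcal/mol; the calculation at ωB97M-V/def2-TZVP has 20.4 kcal/mol; the two values lie 1.4 kcal/mol apart, inside the margin.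

How often such an estimate holds was counted on some computed cases of the class; for further cases it may hold less often.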